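What is "the barrier" of this step, when one saddle point comes with several numbers?

Start with the bonds in `O=[C:3]1[O:2][C@@H:4]2[CH:1]=[CH:8][C@@:9]1(F)[C:6](C(F)F)=[CH:7]2>>O=[C:3]=[O:2].FC(F)[c:6]1[c:9](F)[cH:8][cH:1][cH:4][cH:7]1`: C9-C3 and C4-O2 break, and the drawing joins no pair of atoms that were apart. These two bonds hold the bridge of C3 and O2 onto the carbon ring. The carbon ring of the reactant has six members, and the product keeps it. Fluorine stays on C9, and the difluoromethyl group stays on C6. O2-C3 rises to a double bond as the bridge leaves.

The step drawn here, read from left to right, is a retro-Diels-Alder loss of carbon dioxide from the bicyclic adduct of a 2-pyrone and an alkyne.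

How high is the saddle point above the reactant, what happens to that figure as the kind of energy changes, and where does the step end?

Energies are given in electronic energy at ωB97M-V/def2-TZVP//B3LYP-D3(BJ)/def2-SVP in the gas phase, unless something else is named, and a barrier is counted from the minimum at the reactant end of the path. Starting from the bare electronic energy, the calculation finds a barrier of 18.5 kcal/mol in electronic energy above the minimum at the reactant end of the path at ωB97M-V/def2-TZVP//B3LYP-D3(BJ)/def2-SVP in the gas phase.

Next comes zero-point energy: going from electronic energy to electronic energy with zero-point energy at B3LYP-D3(BJ)/def2-SVP in the gas phase lowers the barrier, counted from the minimum at the reactant end of the path, by 1.6 kcal/mol. That puts the saddle point at a barrier of 16.9 kcal/mol in electronic energy with zero-point energy above the minimum at the reactant end of the path at ωB97M-V/def2-TZVP//B3LYP-D3(BJ)/def2-SVP in the gas phase.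

Enthalpy is the next kind: going from electronic energy to enthalpy at B3LYP-D3(BJ)/def2-SVP in the gas phase lowers the barrier, counted from the minimum at the reactant end of the path, by 1.5 kcal/mol. The saddle point now stands at a barrier of 17.0 kcal/mol in enthalpy above the minimum at the reactant end of the path at ωB97M-V/def2-TZVP//B3LYP-D3(BJ)/def2-SVP in the gas phase.

Free energy comes after it: going from electronic energy to free energy (harmonic, 1 atm) at B3LYP-D3(BJ)/def2-SVP in the gas phase lowers the barrier, counted from the minimum at the reactant end of the path, by 1.8 kcal/mol. The computed height here is a barrier of 16.7 kcal/mol in free energy (harmonic, 1 atm) above the minimum at the reactant end of the path at ωB97M-V/def2-TZVP//B3LYP-D3(BJ)/def2-SVP in the gas phase.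

The treatment of low modes after Grimme gives each vibration an entropy between that of a harmonic oscillator and that of a free rotor, nearer the rotor the softer the vibration, while zero-point energy and enthalpy stay harmonic. With that treatment, the calculation has a barrier of 16.7 kcal/mol in free energy (low modes after Grimme, 1 atm) above the minimum at the reactant end of the path at ωB97M-V/def2-TZVP//B3LYP-D3(BJ)/def2-SVP in the gas phase.

Then there is the standard state. The harmonic treatment carries a barrier of 16.7 kcal/mol in free energy (harmonic, 1 M) above the minimum at the reactant end of the path at ωB97M-V/def2-TZVP//B3LYP-D3(BJ)/def2-SVP in the gas phase, and the low-mode treatment carries a barrier of 16.7 kcal/mol in free energy (low modes after Grimme, 1 M) above the minimum at the reactant end of the path at ωB97M-V/def2-TZVP//B3LYP-D3(BJ)/def2-SVP in the gas phase.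

Now the end of the path.

The step has a reaction energy of -51.7 kcal/mol in electronic energy between the minima at the two ends of the path at ωB97M-V/def2-TZVP//B3LYP-D3(BJ)/def2-SVP in the gas phase.

The geometry method gives a reaction energy of -57.6 kcal/mol in electronic energy between the minima at the two ends of the path at B3LYP-D3(BJ)/def2-SVP in the gas phase.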